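`F[C:4]([CH:1]=[CH2:5])=[CH2:6].O=C[C:3](Br)=[CH2:7]`

Student: If a paper quotes one barrier for this cycloaddition, how far does that number depend on the level named beside it?

Tutor: Start with the ring of atoms in which the bonds change. At the saddle point the reacting atoms C5, C1, C4, C6, C7 and C3 form a ring of six atoms, with the diene s-cis and the approach endo. The diene is `F[C:4]([CH:1]=[CH2:5])=[CH2:6]`, carrying fluorine on C4, and its partner is `O=C[C:3](Br)=[CH2:7]`, where C3 bears both the bromine and the aldehyde group. Read the changes off the drawn structures. C5-C3 forms and C6-C7 forms, so two new bonds close the ring. C5-C1 drops to a single bond, C4-C6 drops to a single bond, and C3-C7 drops to a single bond. C1-C4 rises to a double bond. What results is `O=C[C@@]1(Br)CC=C(F)CC1`, a cyclohexene with fluorine on the ring's double bond.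

Now the energies need a convention: the level is B3LYP-D3(BJ)/def2-SVP in the gas phase and the energies are given in electronic energy, unless something else is named; a barrier is counted from the separated molecules. The saddle point and the minima on both sides were optimised there, and every other level is a single point on those structures. How high is the climb at the geometry's own level? The optimised structures yield an 8.2 kcal/mol barrier in electronic energy above the separated molecules at B3LYP-D3(BJ)/def2-SVP in the gas phase. And what does ring closure give back? The answer is a -48.7 kcal/mol reaction energy in electronic energy between the separate, relaxed molecules of the two sides at B3LYP-D3(BJ)/def2-SVP in the gas phase.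

What happens to these two quantities when the level is exchanged? Take first the level with the same functional name and dispersion term but the other basis set. It returns a 7.6 kcal/mol barrier in electronic energy above the separated molecules at B3LYP-D3(BJ)/6-31G(d)//B3LYP-D3(BJ)/def2-SVP in the gas phase, beside a -48.8 kcal/mol reaction energy in electronic energy between the separate, relaxed molecules of the two sides at B3LYP-D3(BJ)/6-31G(d)//B3LYP-D3(BJ)/def2-SVP in the gas phase. As for the shift, set against B3LYP-D3(BJ)/def2-SVP, B3LYP-D3(BJ)/6-31G(d)//B3LYP-D3(BJ)/def2-SVP moves the barrier, counted from the separated molecules, by 0.6 kcal/mol, which counts as about the same, both in electronic energy in the gas phase.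

Next comes that basis set with the dispersion term left off. Here the calculation finds a 16.7 kcal/mol barrier in electronic energy above the separated molecules at B3LYP/6-31G(d)//B3LYP-D3(BJ)/def2-SVP in the gas phase, and for the whole step a -40.0 kcal/mol reaction energy in electronic energy between the separate, relaxed molecules of the two sides at B3LYP/6-31G(d)//B3LYP-D3(BJ)/def2-SVP in the gas phase. In the comparison, set against B3LYP-D3(BJ)/def2-SVP, B3LYP/6-31G(d)//B3LYP-D3(BJ)/def2-SVP raises the barrier, counted from the separated molecules, by 8.5 kcal/mol, both in electronic energy in the gas phase.

Two triple-zeta levels remain. One of them assigns the step a 9.2 kcal/mol barrier in electronic energy above the separated molecules at PBE0-D3(BJ)/def2-TZVP//B3LYP-D3(BJ)/def2-SVP in the gas phase, along with a -52.2 kcal/mol reaction energy in electronic energy between the separate, relaxed molecules of the two sides at PBE0-D3(BJ)/def2-TZVP//B3LYP-D3(BJ)/def2-SVP in the gas phase. The other one has a 15.2 kcal/mol barrier in electronic energy above the separated molecules at M06-2X/def2-TZVP//B3LYP-D3(BJ)/def2-SVP in the gas phase, with a -47.4 kcal/mol reaction energy in electronic energy between the separate, relaxed molecules of the two sides at M06-2X/def2-TZVP//B3LYP-D3(BJ)/def2-SVP in the gas phase. For this last level, set against B3LYP-D3(BJ)/def2-SVP, M06-2X/def2-TZVP//B3LYP-D3(BJ)/def2-SVP raises the barrier, counted from the separated molecules, by 7.0 kcal/mol, both in electronic energy in the gas phase.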